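Two new bonds have to be made in `C=C[C:7]#[N+:2][O-:6].c1coc([CH:9]=[O:1])n1>>C=C[C:7]1=[N:2][O:6][C@@H:9](c2ncco2)[O:1]1`: C7-O1 and O6-C9. As drawn, from left to right, this step is a 1,3-dipolar cycloaddition of a nitrile oxide to a carbonyl group.

Take the partners one at a time. The nitrile oxide `C=C[C:7]#[N+:2][O-:6]` is a short chain: a vinyl group, then C7, then N2, then O6. C7 is triply bonded to N2, N2 carries the formal plus charge and O6 carries the formal minus charge. The aldehyde `[O:1]=[CH:9]c1ncco1` brings the other two reacting atoms, C9 and O1, joined by a double bond. C9 carries one hydrogen and an oxazole ring. That ring has five atoms, and it is attached to C9 through the carbon that stands between the ring oxygen and the ring nitrogen.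

Now walk across the arrow. The aldehyde oxygen O1 goes to the nitrile carbon C7, and C7-O1 forms. The oxide oxygen O6 goes to the aldehyde carbon C9, and O6-C9 forms. In the same step, C7-N2 drops to a double bond and O1-C9 drops to a single bond. N2-O6 is drawn as a single bond on both sides of the arrow, and the formal charges on N2 and O6 are gone from the drawing of the product. No atom of the two partners is cut loose.

The product `C=C[C:7]1=[N:2][O:6][C@@H:9](c2ncco2)[O:1]1` is built around a five-membered ring, which runs C7, N2, O6, C9, O1 and back to C7. C7 keeps its vinyl group, so a carbon-carbon double bond stays right next to that ring. C9 keeps its hydrogen and its oxazole ring, and it now has four different neighbours: the hydrogen, the oxazole carbon, O1 and O6. The drawing gives one configuration at C9.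

At the saddle point the reacting atoms form a ring of five atoms. The calculation follows the path from there down to both ends, the two partners on one side and the ring product on the other. How far have C7-O1 and O6-C9 come at that point?

A bond's progress is the share made of its change in Wiberg bond order from end to end of the path; the energies, electronic, in the gas phase, at B3LYP-D3(BJ)/def2-SVP, count from the complex of the two partners. The step has a barrier of 16.4 kcal/mol and a reaction energy of -21.1 kcal/mol. The saddle point in numbers: C7-O1 1.92 Å (bond order 0.34) and O6-C9 2.16 Å (bond order 0.28). At the saddle point the two forming bonds have come 31% of their way on the mean; its class, 50 steps computed alike, has a median of 30%, with eight of ten from 27% to 31%: this step lies at the upper edge of that span, within a point of its end. These steps split at their median reaction energy, -28.4 kcal/mol: the more downhill half has its saddle points at a median of 29%, the other half at 31%: in this class the bonds have come less far at the saddle points of the more downhill steps; this step is of the less downhill half. Its class beside two others computed alike, in the order of their median reaction energies; each gives that median and the median of how far the bonds have come at the saddle points: an intramolecular Diels-Alder reaction, 342 steps: -36.4 kcal/mol, 35%; this step's class, 50 steps: -28.4 kcal/mol, 30%; a retro-hetero-Diels-Alder loss of sulfur dioxide from a sultine to a diene, 85 steps: +7.3 kcal/mol, 55%. A next step of this step's class has 3 points to allow for around the class's median: eight of ten or more of its steps keep within that; less far the more downhill that next step is. With the geometries unchanged, a better level, ωB97M-V/def2-TZVP, gives this step a reaction energy of -32.4 kcal/mol. At ωB97M-V/def2-TZVP the median reaction energy for this step's class would be about -38 kcal/mol in place of -28.4 kcal/mol.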